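How close does a forecast from the bare structures come to the barrier and the transition state of this step?

Let us take it patiently, beginning with what the forecaster had in front of it. The forecaster could see the structures and the bonds that change. It could see no number of the calculation. The step as drawn is `C=C[C:5](C(=O)OC)=[N+:2]=[N-:8].c1coc(C[C:7]#[CH:1])n1>>C=C[C@:5]1(C(=O)OC)[N:2]=[N:8][C:7](Cc2ncco2)=[CH:1]1`.

As drawn, from left to right, this step is a 1,3-dipolar cycloaddition of a diazo compound to an alkyne.

Partner A is `C=C[C:5](=[N+:2]=[N-:8])C(=O)OC`, which bears N2, C5 and N8, and partner B is `[CH:1]#[C:7]Cc1ncco1`, which bears C1 and C7. In partner A, C5 carries the ester group and a vinyl group and is bonded to N2, with N8 at the end of the chain. In partner B, C1 is the terminal alkyne carbon, and C7 is joined through a methylene link to the oxazole ring. C5-C1 and N8-C7 form, and C5-N2 drops to a single bond. C1-C7 is drawn triple on the left and double on the right. The ring on the right has five atoms: C5, N2, N8, C7 and C1.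

Now the reasoning. The ester group on C5 should lower the filled orbital of partner A and should slow the attack on an alkyne that carries only a plain alkyl substituent. The forecaster reasoned that the vinyl group on C5 would add conjugation to the reactant and tend to raise the barrier. The forecaster thought that bringing two molecules together would add an entropic cost to the free energy. The forecaster judged that these costs would fix the barrier for an unactivated alkyne partner.

The geometry came next. The forecaster reasoned that C5 would be the nucleophilic end and that C1 would be the more accessible alkyne carbon. It expected C5-C1 to be the shorter of the two forming bonds at the transition state. Both distances should stay long at the saddle point. The forecaster concluded that the transition state would be early on the path.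

Now the energies, beginning with the two ends of the step. Unless something else is named, an energy here is a free energy (low modes after Grimme, 1 atm) at ωB97M-V/def2-TZVP on geometries from B3LYP-D3(BJ)/def2-SVP in the gas phase and a barrier is counted from the separated molecules. Between the two sides lies a -27.1 kcal/mol reaction energy in free energy (low modes after Grimme, 1 atm) between the separate, relaxed molecules of the two sides at ωB97M-V/def2-TZVP//B3LYP-D3(BJ)/def2-SVP in the gas phase.

To reach the saddle point, each partner has to change its shape. The 21.9 kcal/mol of electronic energy to distort partner A, the 9.8 kcal/mol of electronic energy to distort partner B and the electronic interaction energy of -16.4 kcal/mol between them add up to the barrier of 15.3 kcal/mol in electronic energy above the separated molecules at B3LYP-D3(BJ)/def2-SVP in the gas phase. The electronic distortion energy of partner B at B3LYP-D3(BJ)/def2-SVP in the gas phase, 9.8 kcal/mol, is smaller than that of partner A, 21.9 kcal/mol. Level after level on the same structures (the saddle point and the minima on both sides, from B3LYP-D3(BJ)/def2-SVP), the barrier in free energy (low modes after Grimme, 1 atm) above the separated molecules in the gas phase reads 29.5 kcal/mol at B3LYP-D3(BJ)/def2-SVP, 35.2 kcal/mol at B3LYP/6-31G(d), 35.9 kcal/mol at M06-2X/def2-TZVP, 36.2 kcal/mol at ωB97X-D/def2-TZVP and 33.4 kcal/mol at ωB97M-V/def2-TZVP. The blind forecast of 27.0 kcal/mol for the barrier in free energy (low modes after Grimme, 1 atm) above the separated molecules at ωB97M-V/def2-TZVP//B3LYP-D3(BJ)/def2-SVP in the gas phase lies 6.4 kcal/mol under the calculated value.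

At the transition state the reacting atoms form a ring of five atoms. The optimised structure has C5-C1 at 2.23 Å at the transition state. The forecast of 2.25 Å for C5-C1 is 0.02 Å longer than the calculated value and counts as a hit. The other new bond stands at N8-C7 at 2.19 Å. The forecast of 2.55 Å for N8-C7 is 0.36 Å longer than the calculated value. For comparison, the path ends with C5-C1 at 1.51 Å at the product end of the path and N8-C7 at 1.44 Å.

Bond orders come next. Charges are IAO charges and bond orders are Wiberg bond orders in the IAO basis, at B3LYP-D3(BJ)/def2-SVP. The bond order of C5-C1 at the transition state, 0.30, and that of N8-C7, 0.30, are about the same. Inside the partners stand C5-N2 with a bond order of 1.20 at the transition state, C1-C7 with a bond order of 2.51 and N2-N8 with a bond order of 2.28. Charge moves between the molecules as well: partner A has given up 0.04 e of charge at the transition state, and partner B has taken up 0.04 e of charge at the transition state.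

Then comes the distance covered along the path. C5-C1 has covered 30% of the way to its product bond order at the transition state, and N8-C7 has covered 28% of the way to its product bond order. On average the two forming bonds stand at 29% of their change in bond order. Along the path the bonds change in one stage.

That leaves the position of the saddle point on the path. The blind forecast that the transition state would be early holds: this is an early transition state.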